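The chloro member is `O=[C:5]1[CH2:6][C:7](Cl)=[CH:4][C@H:8](c2ccccc2)[O:9]1>>O=[C:5]=[O:9].Cl[C:7](=[CH2:6])/[CH:4]=[CH:8]/c1ccccc1`, and the trifluoromethyl member is `O=[C:5]1[CH2:6][C:7](C(F)(F)F)=[CH:4][C@@H:8](c2ccccc2)[O:9]1>>O=[C:5]=[O:9].FC(F)(F)[C:7](=[CH2:6])/[CH:4]=[CH:8]/c1ccccc1`.

Taken from left to right as drawn, the one reaction is a retro-hetero-Diels-Alder loss of carbon dioxide from a 3,6-dihydro-2-pyranone to a diene and so is the other.

The one change between the two structures is the group on C7: a chlorine atom in the chloro member, a trifluoromethyl group in the trifluoromethyl member. On the left-hand side of each reaction stands a single molecule, a six-membered ring closed through C5, C6, C7, C4, C8 and O9. C5 is the carbonyl carbon of the ring ester, C6 a methylene carbon, C7 and C4 the two ends of the ring's double bond, and C8 the ring carbon that bears a phenyl group and is bonded to the ring oxygen O9. On the right-hand side stand two separate molecules. One is carbon dioxide, built from C5, O9 and the carbonyl oxygen. The other is an open-chain diene with C6, C7, C4 and C8 in a row, the methylene end at C6 and the phenyl group on C8 at the other end. Two bonds of the ring break, C6-C5 and C8-O9. The right-hand side has double bonds that the left-hand side lacks, at C6-C7, C4-C8 and O9-C5, and C7-C4, double on the left, is single on the right. The changed group sits on C7 on both sides. C7 is itself an atom whose bonds change, C6-C7 and C7-C4, and it stands next to C6, one end of the broken bond C6-C5. On the right-hand side the group sits on an inner carbon of the diene, next to the methylene end.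

Neither the kind of energy nor the medium changes: each number is an electronic reaction energy in the gas phase; for both members the reaction energy is taken between the separate, relaxed molecules of the two sides, right-hand side less left-hand side; lower means more negative or less positive, and a lower member is named only where the two differ by more than 1.0 kcal/mol; the same structures, those optimised at B3LYP-D3(BJ)/def2-SVP, are used at both levels.

For the reaction energy at M06-2X/def2-TZVP the calculation returns -2.9 kcal/mol for the chloro member and -1.7 kcal/mol for the trifluoromethyl member: a difference of 1.2 kcal/mol, and the chloro member lies lower.

The chloro member has a reaction energy of -1.4 kcal/mol at ωB97M-V/def2-TZVP, the trifluoromethyl member one of 0.1 kcal/mol; the chloro member's reaction energy is the lower of the two, by 1.5 kcal/mol.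

The difference, the trifluoromethyl member's reaction energy less the chloro member's, is what a formal exchange would cost or give: the trifluoromethyl member's reaction forwards together with the chloro member's backwards.

From M06-2X/def2-TZVP to ωB97M-V/def2-TZVP, +1.5 kcal/mol is the shift of the chloro member's reaction energy and +1.8 kcal/mol that of the trifluoromethyl member's; the difference between the two changes by 0.3 kcal/mol, from +1.2 kcal/mol to +1.5 kcal/mol.

The count for this class covers 387 pairs built from 306 reactions: by size, reaction energies shift by 0.3 kcal/mol in the median and differences change by 0.3 kcal/mol; eight in ten differences change by no more than 0.6 kcal/mol; a lower member is named at M06-2X/def2-TZVP in 272 pairs; at ωB97M-V/def2-TZVP that member stays lower in 255, gives way in none, and the call is too close in 17; this pair was itself counted.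

Given a further pair from this class, the difference at ωB97M-V/def2-TZVP can be put equal to the one at M06-2X/def2-TZVP, a rule that is off by 0.6 kcal/mol or less eight times out of ten; of the 272 ranked pairs the ranking survives in 255; for a single reaction energy the median shift, 0.3 kcal/mol, is not above the 0.3 kcal/mol by which a difference changes; the counts compare one setting with the other and give no verdict on either level.

In this pair the difference changes by 0.3 kcal/mol, within the rule's 0.6 kcal/mol; the chloro member stays the lower member, at M06-2X/def2-TZVP and at ωB97M-V/def2-TZVP.

How often such an estimate holds was counted on some computed cases of the class; for further cases it may hold less often.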